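The bonds we have to make and break are labelled on the board: `C[S:7][O:9][C@H:6](c1cccc(C#N)c1)[C:1]#[CH:3]>>C[S@:7]([CH:3]=[C:1]=[CH:6]c1cccc(C#N)c1)=[O:9]`. C3-S7 forms and C6-O9 breaks. The step drawn here, read from left to right, is a [2,3]-sigmatropic rearrangement of a propargylic sulfenate to an allenyl sulfoxide.

Let us read the left side slowly. C6 carries the benzene ring with its cyano group, the oxygen O9 and the alkyne carbon C1. O9 is joined to S7, and S7 carries a methyl group. On the right side, C3 is bonded to S7, and the chain C3, C1, C6 is an allene. In the drawing, C3-C1 drops to a double bond, C1-C6 rises to a double bond, and O9-S7 rises to a double bond. The atoms C3, C1, C6, O9 and S7 make up the ring of five atoms at the transition state.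

Now we can put the open questions up. How high is this saddle point? From which minimum do we count it? And how far does the number move when we hold the structures still and change the level?

Unless something else is named, barriers are counted from the reactant at its lowest located minimum and given in electronic energy, in the gas phase, at ωB97M-V/def2-TZVP//B3LYP-D3(BJ)/def2-SVP. On that count, the calculation gives the step a 21.8 kcal/mol barrier at ωB97M-V/def2-TZVP//B3LYP-D3(BJ)/def2-SVP in the gas phase, in electronic energy, above the reactant at its lowest located minimum.

The path itself ends on the reactant side in a minimum, a starting point of its own. Counting from there, we read a 21.8 kcal/mol barrier at ωB97M-V/def2-TZVP//B3LYP-D3(BJ)/def2-SVP in the gas phase, in electronic energy, above the minimum at the reactant end of the path.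

Next we turn to the level of theory. One set of structures, the saddle point and the minima on both sides as optimised at B3LYP-D3(BJ)/def2-SVP, gives a barrier in electronic energy above the reactant at its lowest located minimum in the gas phase of 18.2 kcal/mol at B3LYP-D3(BJ)/def2-SVP, 27.2 kcal/mol at M06-2X/6-31G(d), 20.4 kcal/mol at PBE0-D3(BJ)/def2-SVP, 14.7 kcal/mol at PBE0-D3(BJ)/def2-TZVP and 21.8 kcal/mol at ωB97M-V/def2-TZVP.

How does each of these stand against the level of the geometry? We take them in turn. With B3LYP-D3(BJ)/def2-SVP as the reference, M06-2X/6-31G(d)//B3LYP-D3(BJ)/def2-SVP gives a barrier, counted from the reactant at its lowest located minimum, that is 9.0 kcal/mol higher, in electronic energy in the gas phase. Next, with B3LYP-D3(BJ)/def2-SVP as the reference, PBE0-D3(BJ)/def2-SVP//B3LYP-D3(BJ)/def2-SVP gives a barrier, counted from the reactant at its lowest located minimum, that is 2.2 kcal/mol higher, in electronic energy in the gas phase. Then, with B3LYP-D3(BJ)/def2-SVP as the reference, PBE0-D3(BJ)/def2-TZVP//B3LYP-D3(BJ)/def2-SVP gives a barrier, counted from the reactant at its lowest located minimum, that is 3.5 kcal/mol lower, in electronic energy in the gas phase.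

Where does the step lead? The step has a 0.8 kcal/mol reaction energy at B3LYP-D3(BJ)/def2-SVP in the gas phase, in electronic energy, between the minima at the two ends of the path. The step shows a -6.4 kcal/mol reaction energy at ωB97M-V/def2-TZVP//B3LYP-D3(BJ)/def2-SVP in the gas phase, in electronic energy, between the minima at the two ends of the path.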